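What can the structures alone say about `O=C1[C@@](SC(N[C@@H]2[C@H]3CC[C@@H](C2)C3)=N1)([C@@](CO)(C)[OH:3])C.c1n(c[n+:9]([C:5](=O)C)c1)C.O=C(C)[O-:8]>>[C@@]([O:3][C:5](C)=O)(CO)([C@@]1(C)C(N=C(N[C@H]2C[C@@H]3CC[C@H]2C3)S1)=O)C.C([OH:8])(C)=O.[n:9]1cn(cc1)C`? The forecaster's first thought was that neutral methylimidazole should be an excellent leaving group from this very electrophilic carbonyl. The forecaster saw the drawings, the changing bonds, the method and what was asked, but no number.

The step is an acyl transfer from an acyl imidazolium ion to an alcohol, with a carboxylate taking the proton.

What can be read off the drawing? In the substrate, O3 carries H3 and stands on a carbon that bears a methyl group and a hydroxymethyl group and is joined to a ring carbon. In the acetyl methylimidazolium, C5 carries a methyl group and the carbonyl oxygen and is bonded to N9 of the positively charged ring. The acetate carries the negative charge, drawn on O8. O3-C5 and H3-O8 form; C5-N9 and O3-H3 break.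

What would a forecast need to weigh? The forecaster expected a long, weak C5-N9 bond in the reactant. It reasoned that this bond should stretch further at the saddle point because the leaving group should begin to depart with negative charge building on the carbonyl oxygen. It reasoned that proton transfer should go far only with the attack of O3 under way. The forecaster expected the O3-H3 bond to be clearly stretched at the saddle point, with H3 nearing a shared position. The forecaster expected three costs in the barrier: the tertiary alcohol carbon would have to bring O3 to the carbonyl, the ion pair would have to reorganise, and charge would be only partly neutralised at the transition state. It thought the high electrophilicity of the cation and strong base assistance should offset them. It reasoned that the loss of the charges should make the step strongly downhill and should ease the barrier.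

What has to be known now is the height of the climb. Barriers count from the minimum on the reactant side, in gas-phase electronic energy; at the start of the path the molecules lie together as a single complex. Behind the structures and energies stands a neural network potential, OrbMol v2. The potential stands in for ωB97M-V with def2-TZVPD. A small network trained on related steps at the potential's target DFT level corrected each electronic energy. How high is it? The step has a barrier of 13.5 kcal/mol. The blind forecast of 13.0 kcal/mol for the barrier ended up 0.5 kcal/mol too low. And the step as a whole? It comes out with a reaction energy of -30.2 kcal/mol, from the first minimum to the last, where the products stay together as one complex. The start is one located arrangement of the partners, in one conformer, which need not be the lowest.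

Then the geometry, bond by bond. The Wiberg bond orders come from GFN2-xTB. How near does O3 come to C5? The transition state has O3-C5 at 1.92 Å at the transition state, and the product has O3-C5 at 1.33 Å at the path's product end. How much bond does that contact carry? The calculation assigns O3-C5 with a bond order of 0.38 in the transition state.

What of the bond to the leaving nitrogen? The reactant has a C5-N9 separation of 1.46 Å at the reactant end of the path. The transition state has a C5-N9 length of 1.53 Å at the saddle point, and the guess of 1.80 Å for C5-N9 was 0.27 Å too long. Its strength there is C5-N9 with a bond order of 0.79.

Where, finally, does H3 stand? On the acetate side, the transition state has H3-O8 measuring 1.08 Å in the transition structure, and the product has H3-O8 measuring 0.99 Å at the product end of the path. The two bond orders around H3 are H3-O8 with a bond order of 0.61 at the saddle and O3-H3 with a bond order of 0.21. For the bond at O3, the reactant has O3-H3 measuring 1.00 Å at the reactant end of the path. The optimised saddle point has O3-H3 measuring 1.41 Å. The forecast of 1.20 Å for O3-H3 lay 0.21 Å too short. The electronic energies hold no zero-point energy, while a hydrogen moves in this step. Not drawn is a hydrogen bond at all three points, from a hydroxyl hydrogen that stays on its atom to an oxygen (two bonds from O8). The drawing leaves out a hydrogen bond from the former H3 to a hydroxyl oxygen (three bonds from O3), present at the end. Not drawn is a hydrogen bond at the end, from a hydrogen on nitrogen that stays on its atom to N9. At the end of this path the imidazole has left the carbon; a shallow tetrahedral adduct on the way is not ruled out at the reference level.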